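Every bond stays in place on both sides of this step, and start and end share a single drawing: `Cc1ccc([O:2][CH:6]2[CH2:1][CH2:3][N:4](C(=O)C(=O)Nc3ccc4[nH]c(S)nc4c3)[CH2:7][CH2:5]2)cc1`. We read the moving part as the ring C5-C7-N4-C3-C1-C6, which holds the aryloxy group on C6 through O2 and the oxalyl amide arm on N4. The motion is a piperidine ring passing out of its chair. At the far end of the oxalyl unit we find a benzimidazole carrying a thiol group, and a methylphenyl ring sits on O2. Structures and energies are those of the neural network potential OrbMol v2.

The forecaster began at N4, where the oxalyl amide keeps the nitrogen almost flat and leaves the ring already somewhat flattened around C7, N4 and C3. Torsions about that nitrogen seemed softer than in a saturated carbon ring, so less torsional strain had to build up at the crest, and the barrier was placed somewhat below that of plain cyclohexane. O2 was taken to start axial, paying a mild penalty in gauche contacts with the axial hydrogens on C7 and C3, and twisting was expected to relieve this by letting the oxygen lean outward, which eased both crest and end point. The tolyl group was judged to swing freely, and the long benzimidazole arm was expected mostly to follow. The carbonyl next to N4 was thought to have contacts with the hydrogens on C3 and C7 that eased a bit in twisted forms. All this led the forecaster to a twist-boat some way above the start and a barrier somewhat under the cyclohexane figure.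

Now we set that reasoning beside the calculation, walking the ring from minimum to crest to minimum. From the chair the ring goes over to a twist-boat. The potential stands in for ωB97M-V with def2-TZVPD. In the chair, O2 on C6 is axial, and whether this chair is the lower of the two was not computed. We keep our eyes on the ring as a whole first, then on N4. The ring's puckering amplitude reads 0.59 Å at the transition state, against 0.56 Å in the chair and 0.78 Å in the twist-boat. In the chair the sum of the three bond angles at N4 is about 360°, at the saddle point 360°, in the twist-boat about 355°. Counting starts at the starting form, in gas-phase electronic energy. The climb from the chair costs a barrier of 7.7 kcal/mol. The path started from one starting conformer. The guess for the barrier, 9.5 kcal/mol, lay 1.8 kcal/mol too high. Turning to the end point, we write down the balance of the step. The second minimum sits 3.0 kcal/mol above the first. The forecast of 4.0 kcal/mol for end minus start was 1.0 kcal/mol too high. The twist-boat faces a return barrier of 4.7 kcal/mol. This is the first leg of a ring inversion; the way on to the other chair was not computed.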